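The diene `C/[CH:8]=[CH:4]/[CH:2]=[CH2:5]` carries a methyl group on C8, while its other end, C5, is a bare methylene end. In the aldehyde `COC(=O)OC[CH:9]=[O:1]`, the carbonyl carbon C9 bears a methylene group that is attached to the carbonate group. Written in full, the step is `C/[CH:8]=[CH:4]/[CH:2]=[CH2:5].COC(=O)OC[CH:9]=[O:1]>>COC(=O)OC[C@@H:9]1[CH2:5][CH:2]=[CH:4][C@H:8](C)[O:1]1`. As drawn, from left to right, this step is a hetero-Diels-Alder reaction of a diene with a heterodienophile. C5-C9 and C8-O1 are the new bonds. C9-O1 drops to a single bond, C5-C2 and C4-C8 drop to single bonds, and C2-C4 rises to a double bond. The transition state is endo, with the reacting atoms in a ring of six atoms.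

From the structures, the carbonate-bearing methylene should make the aldehyde somewhat more electrophilic than a plain alkyl aldehyde. The forecaster reasoned that this would still be a thermal cycloaddition between an unactivated diene and a carbonyl group. The forecaster argued that the strong carbon-oxygen pi bond would make it harder than an all-carbon counterpart. The forecaster thought that trading a carbon-carbon pi bond and the carbon-oxygen pi bond for two sigma bonds would be clearly downhill. It expected less gain than in an all-carbon cycloaddition because of the strong carbonyl pi bond and the lost conjugation of the diene, though the second reason is mistaken, as an all-carbon Diels-Alder reaction loses that conjugation too.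

The setting, unless another is named: electronic energy, ωB97M-V/def2-TZVP//B3LYP-D3(BJ)/def2-SVP, the gas phase, with a barrier measured from the separated molecules. For this saddle point the calculation gives a 19.4 kcal/mol barrier in electronic energy above the separated molecules at ωB97M-V/def2-TZVP//B3LYP-D3(BJ)/def2-SVP in the gas phase. The blind forecast of 29.0 kcal/mol for the barrier in electronic energy above the separated molecules at ωB97M-V/def2-TZVP//B3LYP-D3(BJ)/def2-SVP in the gas phase proved 9.6 kcal/mol too high.

Zero-point vibrations enter next, with a 21.6 kcal/mol barrier in electronic energy with zero-point energy above the separated molecules at ωB97M-V/def2-TZVP//B3LYP-D3(BJ)/def2-SVP in the gas phase. The enthalpy of activation is the difference in enthalpy between the saddle point and the separated molecules, with thermal motion and the pressure-volume term counted in. The corresponding entry is a 20.7 kcal/mol barrier in enthalpy above the separated molecules at ωB97M-V/def2-TZVP//B3LYP-D3(BJ)/def2-SVP in the gas phase. Free energy then brings a 34.8 kcal/mol barrier in free energy (harmonic, 1 atm) above the separated molecules at ωB97M-V/def2-TZVP//B3LYP-D3(BJ)/def2-SVP in the gas phase. With the low modes treated after Grimme, the entry is a 35.6 kcal/mol barrier in free energy (low modes after Grimme, 1 atm) above the separated molecules at ωB97M-V/def2-TZVP//B3LYP-D3(BJ)/def2-SVP in the gas phase. The standard state is the remaining choice, and the harmonic treatment has a 32.9 kcal/mol barrier in free energy (harmonic, 1 M) above the separated molecules at ωB97M-V/def2-TZVP//B3LYP-D3(BJ)/def2-SVP in the gas phase. Its counterpart for the low modes is a 33.7 kcal/mol barrier in free energy (low modes after Grimme, 1 M) above the separated molecules at ωB97M-V/def2-TZVP//B3LYP-D3(BJ)/def2-SVP in the gas phase.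

The geometries can stay fixed while the level changes. One set of structures, the saddle point and the minima on both sides as optimised at B3LYP-D3(BJ)/def2-SVP, gives a barrier in electronic energy above the separated molecules in the gas phase of 13.8 kcal/mol at B3LYP-D3(BJ)/def2-SVP, 21.6 kcal/mol at B3LYP/6-31G(d), 13.0 kcal/mol at B3LYP-D3(BJ)/6-31G(d), 12.0 kcal/mol at PBE0-D3(BJ)/def2-SVP and 19.4 kcal/mol at ωB97M-V/def2-TZVP. Taken one at a time against the geometry's own level, in electronic energy in the gas phase, the change from B3LYP-D3(BJ)/def2-SVP to B3LYP/6-31G(d)//B3LYP-D3(BJ)/def2-SVP raises the barrier, counted from the separated molecules, by 7.8 kcal/mol. For the pair with dispersion on both sides, in electronic energy in the gas phase, the change from B3LYP-D3(BJ)/def2-SVP to B3LYP-D3(BJ)/6-31G(d)//B3LYP-D3(BJ)/def2-SVP moves the barrier, counted from the separated molecules, by 0.8 kcal/mol: the two values count as about the same. Likewise, in electronic energy in the gas phase, the change from B3LYP-D3(BJ)/def2-SVP to PBE0-D3(BJ)/def2-SVP//B3LYP-D3(BJ)/def2-SVP lowers the barrier, counted from the separated molecules, by 1.8 kcal/mol.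

The step has a -24.8 kcal/mol reaction energy in electronic energy between the minima at the two ends of the path at ωB97M-V/def2-TZVP//B3LYP-D3(BJ)/def2-SVP in the gas phase. The same path shows a -22.6 kcal/mol reaction energy in electronic energy between the minima at the two ends of the path at B3LYP-D3(BJ)/def2-SVP in the gas phase. The separated sides show a -30.4 kcal/mol reaction energy in electronic energy between the separate, relaxed molecules of the two sides at ωB97M-V/def2-TZVP//B3LYP-D3(BJ)/def2-SVP in the gas phase. The blind forecast of -17.0 kcal/mol for the reaction energy in electronic energy between the separate, relaxed molecules of the two sides at ωB97M-V/def2-TZVP//B3LYP-D3(BJ)/def2-SVP in the gas phase proved 13.4 kcal/mol too high.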